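The forecaster could see the structures, the bonds that change, the level and the medium. It could see no number of the calculation. I start where it started, with the drawing. The reaction as drawn is `C=[CH2:5].C=[CH:8][NH2:1]>>C=[CH:5][CH:8]=C.[NH3:1]`. Partner A is `C=[CH2:5]`, which bears H5 and C5, and partner B is `C=[CH:8][NH2:1]`, which bears N1 and C8. The products are `C=[CH:5][CH:8]=C` and `[NH3:1]`. I read off the changes. C8-C5 forms and N1-H5 forms. C5-H5 breaks and N1-C8 breaks. That makes two bonds formed and two broken. The reacting atoms form a ring of four atoms at the transition state.

Now I follow the forecaster's reasoning, one step at a time. The forecaster reasoned that a four-center exchange between two closed-shell partners would be intrinsically very difficult. The forecaster assumed C5-H5 to be strong. The hydrogen would have to cross the ring as C8 and C5 come together. The orbital topology of the exchange should be unfavourable too. Nitrogen should accept the hydrogen readily. The vinyl group that contains C8 might offer some stabilisation as N1-C8 stretches. The forecaster judged that these effects would only trim the barrier. The forecaster expected the step to be roughly thermoneutral to mildly exothermic. The energy profile should then be nearly symmetric. The forecaster concluded that the transition state would be central. The forecaster pictured C8-C5 as long, with the two carbons approaching only partway. N1-C8 should be stretched beyond its normal length.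

That closes the forecast. I turn to the calculation and take one item at a time. What kind of point am I looking at? The saddle point carries a single imaginary frequency of 824i cm-1. Which bonds stretch in that mode? Of the stretching of the four forming and breaking bonds in the imaginary mode, C5-H5 makes up 85%. I add the next share: of the stretching of the four forming and breaking bonds in the imaginary mode, N1-H5 makes up 11%.

Now the geometry, bond by bond. I begin with the forming carbon-carbon bond. The calculation has C8-C5 measuring 2.10 Å at the transition state. The forecast of 2.10 Å for C8-C5 was exactly right, which counts as a hit. For scale I write down C8-C5 measuring 1.46 Å at the product end of the path.

The breaking carbon-nitrogen bond comes next. I take N1-C8 measuring 1.39 Å at the reactant end of the path as my reference. Against that I set N1-C8 measuring 1.50 Å at the transition state. The forecast of 1.95 Å for N1-C8 was 0.45 Å too long.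

Where is the hydrogen? On the carbon side I begin from C5-H5 measuring 1.09 Å at the reactant end of the path and compare C5-H5 measuring 1.80 Å at the transition state. On the nitrogen side I note N1-H5 measuring 1.10 Å, beside N1-H5 measuring 1.02 Å at the product end of the path.

The geometry is settled, so I go to the energy. One convention comes before any energy: what follows is electronic energy at ωB97M-V/def2-TZVP on geometries from B3LYP-D3(BJ)/def2-SVP in the gas phase wherever nothing else is named, with each barrier counted from the complex of the two partners. How high is the climb? In the calculation, the barrier in electronic energy above the complex of the two partners in the gas phase, always with the saddle point and the minima on both sides as optimised at B3LYP-D3(BJ)/def2-SVP, comes to 82.3 kcal/mol at B3LYP-D3(BJ)/def2-SVP, 85.3 kcal/mol at M06-2X/def2-TZVP and 85.7 kcal/mol at ωB97M-V/def2-TZVP. The blind forecast of 95.0 kcal/mol for the barrier in electronic energy above the complex of the two partners at ωB97M-V/def2-TZVP//B3LYP-D3(BJ)/def2-SVP in the gas phase was 9.3 kcal/mol too high.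

How is the cost shared between the two partners? The electronic distortion energy of partner A at B3LYP-D3(BJ)/def2-SVP in the gas phase, 73.5 kcal/mol, is larger than that of partner B, 21.2 kcal/mol. Against those costs I set an electronic interaction energy of -15.9 kcal/mol between the two distorted partners at the transition state at B3LYP-D3(BJ)/def2-SVP in the gas phase.

Now the electrons. The bond orders are of Wiberg's kind, in the IAO basis and the charges are IAO charges, at B3LYP-D3(BJ)/def2-SVP. I begin with the frontier orbitals. The gap from the HOMO of partner B to the LUMO of partner A at B3LYP-D3(BJ)/def2-SVP, 5.7 eV, is smaller than the gap from the HOMO of partner A to the LUMO of partner B at B3LYP-D3(BJ)/def2-SVP, 8.7 eV. Then I follow the charge between the partners. Partner B has given up 0.14 e of charge at the transition state, and partner A has taken up 0.14 e of charge at the transition state. I check single atoms next. On the hydrogen I read 0.13 e on H5 at the reactant end of the path, then 0.28 e on H5 at the transition state. On the carbon that loses it I read -0.28 e on C5 at the reactant end of the path, then -0.41 e on C5 at the transition state.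

The last question is the look of the transition state. I go through the four bonds in pairs. The bond order of C8-C5 at the transition state, 0.40, is smaller than that of N1-H5, 0.68. The bond order of C5-H5 at the transition state, 0.17, is smaller than that of N1-C8, 0.90. How far has each one come? C5-H5 has covered 83% of the way to its product bond order at the transition state, and N1-H5 has covered 72% of the way to its product bond order. C8-C5 has covered 36% of the way to its product bond order, and N1-C8 has covered 23% of the way to its product bond order. I put the four on one scale. The four forming and breaking bonds have made 53% of their change in bond order on average, with a synchronicity of 0.70 at the transition state. The blind forecast that the transition state would be central holds: this is a central transition state.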